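How does this alcohol add across the carbonyl oxide, atom by atom?

Let us start from the drawing: `[CH2:4]=[O+:7][O-:6].Fc1cc(F)cc(C[OH:1])c1>>Fc1cc(F)cc(C[O:1][CH2:4][O:7][OH:6])c1`. The step drawn here, read from left to right, is a gas-phase addition of the O-H bond of a single water or alcohol molecule across a carbonyl oxide.

Take the left side one partner at a time. The carbonyl oxide is `[CH2:4]=[O+:7][O-:6]`. C4 is a methylene end with a double bond to O7. O7 carries the formal positive charge and is joined to O6, which carries the formal negative charge. The second partner is the alcohol `Fc1cc(F)cc(C[OH:1])c1`. O1 holds H1 on one side and a methylene group on the other. That methylene group is the link to a benzene ring. The ring is six-membered and bears two fluorine atoms, meta to the side chain and meta to each other. Both fluorine atoms stand on the ring, and the ring is drawn alike on both sides of the arrow.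

Now read the right side, `Fc1cc(F)cc(C[O:1][CH2:4][O:7][OH:6])c1`. The new chain runs from the side-chain methylene group through O1, C4, O7 and O6, and it ends in H1. Comparing the two sides gives the list of changes. Two bonds form, C4-O1 and O6-H1, and one breaks, O1-H1. C4-O7 drops to a single bond. O7 and O6 stay joined, and the product is drawn with no formal charges. So H1 starts on one oxygen atom and ends on another, while O1 gains C4 as its new neighbour.

To follow the path, we need two conventions. Here, barriers are counted from the complex of the two partners; unless something else is named they are given in electronic energy, in the gas phase, at B3LYP-D3(BJ)/def2-SVP. Likewise, by bond order is meant the Wiberg bond order in the IAO basis, by charge the IAO charge.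

Begin by looking at the three labelled bonds C4-O1, O6-H1 and O1-H1. 3% into the stretch of the path in which the bonds change, the electronic energy at B3LYP-D3(BJ)/def2-SVP in the gas phase stands at 5.7 kcal/mol above the complex of the two partners; C4-O1 is 2.31 Å long (bond order 0.14), O6-H1 is 1.70 Å long (0.14), O1-H1 is 1.00 Å long (0.73).

Where does the transition state lie? The transition state comes at 31% of the stretch of the path in which the bonds change.

How high does it stand? The climb comes out as a barrier of 7.9 kcal/mol in electronic energy above the complex of the two partners at B3LYP-D3(BJ)/def2-SVP in the gas phase. The same saddle point carries a barrier of 7.1 kcal/mol in electronic energy above the complex of the two partners at ωB97M-V/def2-TZVP//B3LYP-D3(BJ)/def2-SVP in the gas phase.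

How far have the bond changes come at that saddle point? Judged by how far the bond changes have come at the transition state, 23% on average (under 40% early, over 60% late), the transition state is early; the per cent of the stretch says where it lies on the way, which is another measure. The path has a single stage.

Then look once more at the atoms C4, O1, O6 and H1. 95% into the stretch of the path in which the bonds change, the electronic energy at B3LYP-D3(BJ)/def2-SVP in the gas phase stands at 28.4 kcal/mol below the complex of the two partners; C4-O1 is 1.42 Å long (bond order 0.96), O6-H1 is 0.98 Å long (0.79), O1-H1 is 1.77 Å long (0.08).

The point at 95% of that stretch is not the path's end: its energy stands 10.8 kcal/mol above the minimum at the product end of the path. The step carries a -39.2 kcal/mol reaction energy in electronic energy between the minima at the two ends of the path at B3LYP-D3(BJ)/def2-SVP in the gas phase.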